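Which bonds have to change in `CC(C)(C)OC[CH:1]=[O+:7][BH-:5](C)C>>CC(C)(C)OC[CH2:1][O:7][B:5](C)C`, and how high is the barrier of this step?

The bond H5-C1 has to be made, and the bond B5-H5 has to be broken. As drawn, from left to right, this step is a hydride shift from boron to carbon in the Lewis adduct of a borane and a carbonyl compound.

Take the reactant, `C[BH-:5](C)[O+:7]=[CH:1]COC(C)(C)C`, from its carbonyl end. C1 carries one hydrogen, a double bond to O7 and a methylene group. That methylene group leads to an ether oxygen, and the ether oxygen carries a tert-butyl group. O7 is bonded to both C1 and B5, and it bears a formal positive charge. B5 bears a formal negative charge and has four substituents: O7, H5 and two methyl groups. The two formal charges cancel, and the molecule as a whole is neutral. Neither molecule of this step contains a ring.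

C1 and B5 are not bonded to each other. Both are neighbours of O7, and H5 starts on one of these neighbours and ends on the other. As H5-C1 forms and B5-H5 breaks, C1-O7 drops to a single bond. B5-O7 is drawn as a single bond on both sides of the reaction.

The product, `C[B:5](C)[O:7][CH2:1]COC(C)(C)C`, has the new H5-C1 bond, and C1 now bears two hydrogens. B5 now bears only O7 and the two methyl groups, and both formal charges are gone.

Barriers from the reactant at its lowest located minimum, in electronic energy, in the gas phase, on geometries optimised at B3LYP-D3(BJ)/def2-SVP. 11.6 kcal/mol at B3LYP-D3(BJ)/def2-SVP, 11.2 kcal/mol at ωB97M-V/def2-TZVP: this step's barrier moves by -0.4 kcal/mol between the two. Of its class 120 steps are computed alike: for them that move has a median of -1.8 kcal/mol, and eight of ten lie between -2.6 kcal/mol and -0.8 kcal/mol: this step lies over the upper end of that span. For a next step of this class computed alike: add the class's median to the barrier at B3LYP-D3(BJ)/def2-SVP and allow for 1.0 kcal/mol: in eight of ten or more of these steps the sum lay that near the barrier at ωB97M-V/def2-TZVP. This step's own sum, 9.8 kcal/mol, misses its barrier at ωB97M-V/def2-TZVP by 1.4 kcal/mol: more than the allowance; without the median added the miss is 0.4 kcal/mol; this step is itself among the 120 steps counted.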